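`COC(=O)c1ccc([CH2:6][C:9][Cl:5])cc1`

Start with what you can read off the drawing: a benzene ring carries a methyl ester group on one carbon and, on the carbon opposite, a two-carbon chain made of C6 and C9, with chlorine at its end: `COC(=O)c1ccc([CH2:6][C:9][Cl:5])cc1>>COC(=O)c1ccc(/[CH:6]=[CH:9]\[Cl:5])cc1`. As drawn, from left to right, this step is a 1,2-shift of hydrogen in a singlet carbene.

Which atom is which? C6 is the carbon bonded straight to the ring. It is a methylene carbon: besides the ring and C9 it bears two hydrogens, one called H6 here and one left unnamed. C9 is the carbene carbon. As drawn it has two bonds, one to C6 and one to Cl5, and it bears no hydrogen. What stands on the carbene carbon beyond C6? Chlorine, Cl5, and nothing else. And what stands on its neighbour beyond the two hydrogens? The ring, and through the ring, at the opposite position, the ester group. The reacting atoms are C6, C9 and H6. The ester group and the ring carry no labels, and their bonds stay as drawn on both sides of the arrow. The molecule is neutral, with no formal charge on any atom.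

Which bonds change, then? Look at H6. H6-C6 breaks, and H6-C9 forms. H6 stands in both of these bonds, and C6 and C9 are bonded to each other. What happens between those two carbons? C6-C9 rises to a double bond. In the product C9 bears the former H6 and Cl5, C6 bears the ring and the unnamed hydrogen, and the new double bond joins them.

In this class one molecule passes through the saddle point; level, geometries and harmonic frequencies: B3LYP-D3(BJ)/def2-SVP; an ideal gas, 298.15 K, 1 atm; barriers count from the reactant at its lowest located minimum. From electronic to Gibbs free energy a barrier adds three changes: zero-point energy, thermal enthalpy, and entropy times minus the temperature. 10.2 kcal/mol in electronic energy, 9.1 kcal/mol in free energy: a correction of -1.1 kcal/mol. Over 117 counted reactions of the class: a median of -1.6 kcal/mol, -2.6 kcal/mol to -0.8 kcal/mol for four in five; here it lies inside that range. For a further reaction of the class: its electronic barrier less 1.6 kcal/mol, margin 1.0 kcal/mol: enough in at least four of five counted reactions. Here: 10.2 kcal/mol less 1.6 kcal/mol leaves 8.6 kcal/mol, against 9.1 kcal/mol computed: 0.5 kcal/mol apart, inside the margin.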